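`[Rh+2:2]<-1<-2<-3<-4([O:5]C(=[O:6])C)(<-[n:3]5c6ccccc6c([C@@](O)(C)c6ccc(OC)cc6)nc5-c5[cH:1]n[nH]c5)<-[cH]5[cH-]1[cH]2[cH]3[cH]45`

Both sides of this step keep the cyclopentadienyl ring on Rh2, the quinazoline nitrogen N3 on the metal, and the tertiary alcohol with its methoxyphenyl group on the quinazoline ring. Here is the step: `[Rh+2:2]<-1<-2<-3<-4([O:5]C(=[O:6])C)(<-[n:3]5c6ccccc6c([C@@](O)(C)c6ccc(OC)cc6)nc5-c5[cH:1]n[nH]c5)<-[cH]5[cH-]1[cH]2[cH]3[cH]45>>[Rh+2:2]<-1<-2<-3<-45(<-[n:3]6c(-c7c[nH]n[c:1]57)nc([C@@](c5ccc(cc5)OC)(O)C)c5c6cccc5)(<-[cH]5[cH]4[cH]1[cH]3[cH-]52)<-[O:5]=C(C)[OH:6]`. What happens here is a metalation of an aromatic carbon by rhodium, with the proton passed to a bound carboxylate. Arrows in the drawing mark ligand atoms that lend electrons to the metal, and neighbouring carbons with arrows are held side-on as one unit. Both geometries and energies stem from a neural network potential named OrbMol v2. Read the labels first: by the drawing, Rh2-C1 and H1-O6 form, and C1-H1 breaks. The pyrazole hangs on the quinazoline carbon next to N3, and C1 is the pyrazole carbon beside a ring nitrogen. Making the new metal-carbon bond builds a five-membered ring of Rh2, N3, the carbons between them and C1, and the acetate ends up as acetic acid sitting on Rh2 through O5. At the start Rh2 carries cyclopentadienyl and acetate. At the start C1 is within reach of Rh2, a contact that is not drawn. The system bears a single positive charge, with no counterion. The start is the form with one carboxylate arm free, and the cost of getting there from the chelate is not counted. This is one step of the cycle, from a complex treated as already formed.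

A forecaster saw the drawing, the kind of step and a note on the starting form, and no number. It reasoned that a cationic, trivalent rhodium under a bare cyclopentadienyl ring was more electrophilic than one under a permethylated ring, and that N3 steered C1 toward the metal to close a favourable five-membered metallacycle. It took the start as already organised, with O6 facing H1, and judged that most of the cost of opening the chelate had been paid before the minimum, leaving a modest barrier. C1 stood beside the pyridine-like ring nitrogen, which it thought made H1 more acidic and strengthened the new metal-carbon bond, while some strain from the tertiary alcohol and the rigid chelate pushed back only a little. The finish, in its view, traded an acetate-metal bond for a strong metal-aryl bond, kept neutral acetic acid on the metal through its carbonyl oxygen, and let the new hydroxyl hydrogen-bond to the adjacent pyrazole nitrogen, which made the step mildly downhill. It pictured a fairly central saddle with the proton in transit, the carbon-hydrogen bond well stretched and the metal-carbon bond already near its final value.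

Now the calculation, and the numbers to keep straight. OrbMol v2 was fitted to ωB97M-V/def2-TZVPD; a small network taught at this level on similar steps corrected its electronic energies. Zero-point energy is left out of the electronic energies, and a hydrogen moves in this step. Energies are gas-phase electronic energy, measured from the starting form. The path climbs to a saddle point 4.7 kcal/mol above the start. The path was traced from one initial conformer. The second minimum sits 18.9 kcal/mol below the first, and from there the path faces a return barrier of 23.6 kcal/mol. How did the forecast do on energy? For the barrier the forecast came to 10.0 kcal/mol, 5.3 kcal/mol too high. For end minus start the guess was -5.0 kcal/mol, 13.9 kcal/mol too high.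

Next come the distances along the path, starting with the atoms that stay on the metal. Rh2-N3 is 2.11 Å at the outset, 2.12 Å at the top and 2.13 Å at the finish. Rh2-O5 is 2.02 Å at the outset, 2.06 Å at the top and 2.12 Å at the finish. The angle N3-Rh2-C1 is 78° at the top and 78° at the finish. Then the proton's trip from C1 to O6, the heart of the step. The angle C1-H1-O6 measures 165° at the top. H1-O6 is 1.43 Å at the top and 0.98 Å at the finish. Last, the two bonds the forecast put numbers on. At the top Rh2-C1 reads 2.20 Å; it is 2.52 Å at the outset and 1.99 Å at the finish. The guess for Rh2-C1 in the transition state, 2.17 Å, ended up 0.03 Å too short. C1-H1 is 1.08 Å at the outset and 1.25 Å at the top. On C1-H1 in the transition state the forecaster named 1.35 Å, which is 0.10 Å too long.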